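The question: in the step `C[C:3]#[N+:7][N-:4]/[CH:6]=[C:8](/Oc1ccccc1)[CH3:9]>>C/[CH:3]=[N:7]/[N:4]=[CH:6]\[C:8](Oc1ccccc1)=[CH2:9]`, which bonds change, what does the transition state look like, and how high is the barrier?

On the left, C3 carries a methyl group and is triply bonded to N7 as drawn, with N7 formally positive and N4 formally negative. N4 is joined to C6, a vinyl carbon with one hydrogen, and C6 is double-bonded to C8. C8 carries a phenoxy group and the methyl carbon C9. H9 sits on C9 on the left and on C3 on the right.

The step drawn here, read from left to right, is a [1,6] shift of hydrogen from a methyl group, cis to the dipole on the far carbon of the vinyl group, to the nitrile carbon of an N-vinyl nitrile imine, giving an azine. This shift is one of two rival steps of this nitrile imine, and this calculation does not show it to beat the other, ring closure to a 4H-pyrazole.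

As drawn, H9-C3 forms and H9-C9 breaks. The chain between the two carbons is rewritten as well: C9-C8 rises to a double bond, C8-C6 drops to a single bond, C6-N4 rises to a double bond, and the triple bond N7-C3 becomes a double bond.

How far is H9 from each carbon at the saddle point? The optimised structure has 1.40 Å for H9-C3 and 1.34 Å for H9-C9 at the transition state. The two minima have an H9-C9 distance of 1.10 Å at the reactant end of the path and an H9-C3 distance of 1.10 Å at the product end of the path.

In what follows, by bond order is meant the Wiberg bond order in the IAO basis, by charge the IAO charge, at B3LYP-D3(BJ)/def2-SVP. Which of the two bonds to H9 has come further? H9-C3 stands at 45% of its change in bond order at the transition state, and H9-C9 stands at 47% of its change in bond order. H9-C9 and H9-C3 are about equally far along at the transition state.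

What has happened in the chain meanwhile? The transition state shows C9-C8 with a bond order of 1.26 at the transition state and C8-C6 with a bond order of 1.44. Next along the chain stand C6-N4 with a bond order of 1.33 and N7-C3 with a bond order of 1.95.

Does H9 change its charge on the way across? The calculation has H9 with a charge of 0.14 e at the reactant end of the path and H9 with a charge of 0.13 e at the transition state.

Where between reactant and product does the saddle point lie? On average the two forming and breaking bonds stand at 46% of their change in bond order, and this is a central transition state. The path runs in one stage.

That leaves the energy. Here, unless something else is named, barriers are counted from the minimum at the reactant end of the path and given in enthalpy, in the gas phase, at ωB97M-V/def2-TZVP//B3LYP-D3(BJ)/def2-SVP. The climb comes out as an 18.3 kcal/mol barrier at ωB97M-V/def2-TZVP//B3LYP-D3(BJ)/def2-SVP in the gas phase, in enthalpy, above the minimum at the reactant end of the path.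

Where does the step end? The calculation closes it with a reaction energy of -29.0 kcal/mol at ωB97M-V/def2-TZVP//B3LYP-D3(BJ)/def2-SVP in the gas phase, in enthalpy, between the minima at the two ends of the path.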